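`[CH2:8]=[N+:1]=[N-:9].Fc1cc(F)cc([C:6]#[N:2])c1`

Start with the ring of five reacting atoms, C8, N1, N9, N2 and C6, and find them in the reaction as drawn: `[CH2:8]=[N+:1]=[N-:9].Fc1cc(F)cc([C:6]#[N:2])c1>>Fc1cc(F)cc([C:6]2=[N:2][N:9]=[N:1][CH2:8]2)c1`. You can walk round that ring on the right-hand side: C6 is joined to N2, N2 to N9, N9 to N1, N1 to C8, and C8 back to C6. On the left the same atoms lie in two molecules. `[CH2:8]=[N+:1]=[N-:9]` supplies the chain C8, N1, N9, with the positive formal charge on N1 and the negative one on N9. `[N:2]#[C:6]c1cc(F)cc(F)c1` supplies C6 and N2, the cyano group, which stands on a benzene ring with two fluorine atoms; that benzene ring stays outside the five atoms you are following.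

Two bonds form, C8-C6 and N9-N2. Note where each one lands: C8, the methylene end of the chain, bonds to the cyano carbon C6, and N9, the terminal nitrogen, bonds to the cyano nitrogen N2. N1 stands in the middle of the chain and takes part in neither new bond. C8-N1 drops to a single bond. C6-N2 is drawn triple on the left and double on the right. C8 keeps both of its hydrogens, and on the right-hand side no formal charge is drawn. The step drawn here, read from left to right, is a 1,3-dipolar cycloaddition of a diazo compound to a nitrile.

Now follow the reaction along its path, from the reactant end. By bond order is meant the Wiberg bond order in the IAO basis, by charge the IAO charge. Barriers are counted from the complex of the two partners; unless something else is named they are given in electronic energy, in the gas phase, at B3LYP-D3(BJ)/def2-SVP.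

Keep your eye on C8-C6 and N9-N2: at 2% of the stretch of the path in which the bonds change the electronic energy at B3LYP-D3(BJ)/def2-SVP in the gas phase is 13.1 kcal/mol above the complex of the two partners, with C8-C6 at 2.62 Å (bond order 0.07), N9-N2 at 2.64 Å (0.04).

Where does the transition state lie? The transition state lies at 39% of the stretch of the path in which the bonds change. How high is it? The calculation gives a barrier of 22.0 kcal/mol in electronic energy above the complex of the two partners at B3LYP-D3(BJ)/def2-SVP in the gas phase. Beside it stands a barrier of 24.1 kcal/mol in electronic energy above the complex of the two partners at ωB97M-V/def2-TZVP//B3LYP-D3(BJ)/def2-SVP in the gas phase. How far have the bond changes come at that saddle point? Judged by how far the bond changes have come at the transition state, 33% on average (under 40% early, over 60% late), the transition state is early; the per cent of the stretch says where it lies on the way, which is another measure. The path has a single stage.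

Then look at C8-C6 and N9-N2 again: at 51% of the stretch of the path in which the bonds change the electronic energy at B3LYP-D3(BJ)/def2-SVP in the gas phase is 19.1 kcal/mol above the complex of the two partners, with C8-C6 at 1.83 Å (bond order 0.65), N9-N2 at 2.26 Å (0.41).

At 51% of that stretch the path is not yet at its end: the energy there lies 28.8 kcal/mol above the minimum at the product end of the path. In the calculation, the whole step has a reaction energy of -9.7 kcal/mol in electronic energy between the minima at the two ends of the path at B3LYP-D3(BJ)/def2-SVP in the gas phase.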